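`N#C[C:5]#[N+:3][O-:7].COC(=O)[C:1]1=[CH:2]C(=O)C=CC1=O`

Five atoms make up the ring in which the bonds change at the transition state: C5, N3 and O7 from one partner, C1 and C2 from the other. The reaction as drawn is `N#C[C:5]#[N+:3][O-:7].COC(=O)[C:1]1=[CH:2]C(=O)C=CC1=O>>COC(=O)[C@@:1]12C(=O)C=CC(=O)[C@@H:2]1[C:5](C#N)=[N:3][O:7]2`. As drawn, from left to right, this step is a 1,3-dipolar cycloaddition of a nitrile oxide to an alkene.

Start with the left side, as I would at the drawing board. In the nitrile oxide the chain runs from the cyano group through C5 to N3 and on to O7, with a positive formal charge on N3 and a negative one on O7. The other partner is a six-membered ring with two ring carbonyl groups and a ring double bond, C2-C1. C1 bears the ester group, C2 bears a hydrogen, and each of the two has a ring carbonyl group beside it.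

Now the right side. C5 is bonded to C2 and O7 is bonded to C1, so two bonds form and a new ring closes on the old one, sharing C1 and C2 with it. C2-C1 drops to a single bond. C5-N3 is drawn triple on the left and double on the right. The cyano group stays on C5, and the ester group stays on C1.

As someone who makes molecules, I want to know how high the climb is, where the transition state lies, and how the two new bonds share out the work. Two notes come with the numbers. What follows is electronic energy at B3LYP-D3(BJ)/def2-SVP in the gas phase, with each barrier counted from the complex of the two partners, wherever nothing else is named. Bond orders are Wiberg bond orders in the IAO basis and charges are IAO charges.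

The atoms to watch in the calculation are the pairs C5 with C2 and O7 with C1: the point at 1% of the stretch of the path in which the bonds change has an electronic energy at B3LYP-D3(BJ)/def2-SVP in the gas phase of 7.5 kcal/mol above the complex of the two partners, with 2.53 Å for C5-C2 (bond order 0.06), 2.60 Å for O7-C1 (0.04).

Where on the path does the transition state lie? 32% of the stretch of the path in which the bonds change lies before the transition state.

How high is the climb? The calculation gives a barrier of 14.2 kcal/mol at B3LYP-D3(BJ)/def2-SVP in the gas phase, in electronic energy, above the complex of the two partners. Beside it stands a barrier of 16.7 kcal/mol at ωB97M-V/def2-TZVP//B3LYP-D3(BJ)/def2-SVP in the gas phase, in electronic energy, above the complex of the two partners.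

And how far have the forming bonds come at that summit? At the transition state the two forming bonds stand, on average, at 28% of their change in bond order; under 40% counts as early and over 60% as late, so it is early; the per cent of the stretch measures something else, the place on the way.

Do C5-C2 and O7-C1 change together or one after the other? Along the path C5-C2 changes before O7-C1. Along the path the bonds change in one stage. Each new bond has its own mark on the way: C5-C2 reaches half of its change at 41% of the stretch of the path in which the bonds change, and O7-C1 reaches half of its change at 61% of that stretch.

Back to the same four atoms, C5, C2, O7 and C1: the point at 98% of the stretch of the path in which the bonds change has an electronic energy at B3LYP-D3(BJ)/def2-SVP in the gas phase of 18.0 kcal/mol below the complex of the two partners, with 1.53 Å for C5-C2 (bond order 0.94), 1.59 Å for O7-C1 (0.81).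

At 98% of that stretch the path is not yet at its end: the energy there lies 7.1 kcal/mol above the minimum at the product end of the path. The step comes out at a -25.1 kcal/mol reaction energy at B3LYP-D3(BJ)/def2-SVP in the gas phase, in electronic energy, between the minima at the two ends of the path. This step's reaction energy is better taken from ωB97M-V/def2-TZVP, which on the same geometries gives -37.6 kcal/mol.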